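`C[C-:4]([CH:8]=[CH2:2])[N+:7]#[C:5]c1cc(F)cc(F)c1`

Start with the groups on the drawing. C4 carries a methyl group and a vinyl group, whose two carbons are C8 and C2, and it is also bonded to N7. The drawing puts a formal negative charge on C4 and a formal positive charge on N7. N7 is triply bonded to C5, and C5 carries a phenyl ring with fluorine on both meta positions. Follow the chain from C2 through C8, C4 and N7 and you arrive at C5.

The step as drawn is `C[C-:4]([CH:8]=[CH2:2])[N+:7]#[C:5]c1cc(F)cc(F)c1>>C[C:4]1=[CH:8][CH2:2][C:5](c2cc(F)cc(F)c2)=[N:7]1`. The step drawn here, read from left to right, is a 1,5-electrocyclisation of a C-vinyl nitrile ylide. In the drawing, C5-C2 forms, C4-C8 rises to a double bond, C5-N7 drops to a double bond and C8-C2 drops to a single bond. The product is a five-membered ring holding one nitrogen, with the methyl group and the difluorophenyl ring on the two carbons that flank it.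

How high is the climb to this ring closure? From which point is it counted? How far does the number move from one level of theory to another? One saddle point can carry several barrier numbers, all correct, so I want to know what each one counts.

What follows is electronic energy at ωB97M-V/def2-TZVP on geometries from B3LYP-D3(BJ)/def2-SVP in the gas phase, with each barrier counted from the reactant at its lowest located minimum, wherever nothing else is named. The ring closure costs a barrier of 8.4 kcal/mol above the reactant at its lowest located minimum, in electronic energy at ωB97M-V/def2-TZVP//B3LYP-D3(BJ)/def2-SVP in the gas phase. The step starts from one molecule, and the minimum at the reactant end of the path is a starting point of its own. Counting from there, the calculation has a barrier of 8.4 kcal/mol above the minimum at the reactant end of the path, in electronic energy at ωB97M-V/def2-TZVP//B3LYP-D3(BJ)/def2-SVP in the gas phase.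

Now the level of theory. Level after level on the same structures (the saddle point and the minima on both sides, from B3LYP-D3(BJ)/def2-SVP), the barrier in electronic energy above the reactant at its lowest located minimum in the gas phase reads 10.2 kcal/mol at B3LYP-D3(BJ)/def2-SVP, 10.2 kcal/mol at B3LYP/6-31G(d), 9.5 kcal/mol at PBE0-D3(BJ)/def2-SVP, 10.5 kcal/mol at ωB97X-D/def2-SVP and 8.4 kcal/mol at ωB97M-V/def2-TZVP. How far does each of these sit from the values on the geometry's own level? First, from B3LYP-D3(BJ)/def2-SVP to B3LYP/6-31G(d)//B3LYP-D3(BJ)/def2-SVP the barrier, counted from the reactant at its lowest located minimum, moves by 0.0 kcal/mol: the two values count as about the same; both barriers are in electronic energy in the gas phase. Then, from B3LYP-D3(BJ)/def2-SVP to PBE0-D3(BJ)/def2-SVP//B3LYP-D3(BJ)/def2-SVP the barrier, counted from the reactant at its lowest located minimum, moves by 0.7 kcal/mol: the two values count as about the same; both barriers are in electronic energy in the gas phase. Finally, from B3LYP-D3(BJ)/def2-SVP to ωB97X-D/def2-SVP//B3LYP-D3(BJ)/def2-SVP the barrier, counted from the reactant at its lowest located minimum, moves by 0.3 kcal/mol: the two values count as about the same; both barriers are in electronic energy in the gas phase.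

Where does the step lead? The step closes with a reaction energy of -46.2 kcal/mol between the minima at the two ends of the path, in electronic energy at B3LYP-D3(BJ)/def2-SVP in the gas phase. The path ends on a reaction energy of -53.9 kcal/mol between the minima at the two ends of the path, in electronic energy at ωB97M-V/def2-TZVP//B3LYP-D3(BJ)/def2-SVP in the gas phase.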